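In `[H]/N=[C:6](/C)[CH:5](N)[C:7](C)=[O:9]>>[H]/N=[C:6](/C)[O:9]/[C:7](C)=[CH:5]/N`, C6-O9 has to form and C6-C5 has to break. This step is classed by the bonds that change in it: a carbon-oxygen bond forms, a carbon-carbon bond breaks, a carbon-carbon single bond becomes a double bond and a carbon-oxygen double bond becomes a single bond; the other members are steps that start from one molecule, taken from two public data sets and computed anew, that share this pattern. For the class it counts which bonds change and which of them share an atom, nothing else in the molecule; no member has more than 10 non-hydrogen atoms.

The reactant is an open chain with C5 in the middle. C5 carries one hydrogen and an amino group, and it is joined to two carbons. On one side sits C6, an imine carbon: it has a methyl group and a double bond to a nitrogen that bears a hydrogen. On the other side sits C7, a ketone carbon with a methyl group and a double bond to O9. C6 swaps partners: the imine carbon ends up on the ketone oxygen. At C7 the two bond orders swap: C7-C5 rises to a double bond and C7-O9 drops to a single bond. At the saddle point the reacting atoms C5, C6, C7 and O9 form a ring of four atoms. The product is again an open chain, with O9 as a bridge between C6 and C7, and with C5 now at the chain's end, an alkene carbon bearing the amino group and one hydrogen.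

B3LYP-D3(BJ)/def2-SVP, gas phase, for energies, geometries and harmonic frequencies alike; in this class one molecule passes through the saddle point, and both barriers count from the minimum at the reactant end of the path. At absolute zero the vibrations still hold energy, the zero-point energy; its change up to the saddle point corrects the electronic barrier. In electronic energy the barrier is 58.7 kcal/mol, with zero-point energy 56.2 kcal/mol: this step's correction comes to -2.5 kcal/mol. 244 steps of the class are counted: their median correction is -2.4 kcal/mol, and four of five run from -3.3 kcal/mol to -1.3 kcal/mol; this step's correction lies inside that range. For a further step of the class: its electronic barrier less 2.4 kcal/mol, margin 1.1 kcal/mol: enough in at least four of five counted steps. The rule's answer for this step is 56.3 kcal/mol, the calculated barrier 56.2 kcal/mol; they part by 0.1 kcal/mol: inside the margin.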